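In `c1cc(/[CH:6]=[CH:7]\[CH2:5][SiH3:3])ccn1>>c1cc([C@@H:6]([SiH3:3])[CH:7]=[CH2:5])ccn1`, the bond Si3-C5 has to break and the bond Si3-C6 has to form. The step drawn here, read from left to right, is a 1,3-silyl shift of an allylsilane. The silyl group moves from the methylene end C5 to C6, the carbon that carries the pyridine ring. The drawn double bond changes place as well: C5-C7 rises to a double bond, and C7-C6 drops to a single bond.

How high is the saddle point between these two structures, and does the number depend on the kind of energy quoted? Energies are given in electronic energy at ωB97M-V/def2-TZVP//B3LYP-D3(BJ)/def2-SVP in the gas phase and a barrier is counted from the reactant at its lowest located minimum, unless something else is named. On that footing, the step faces a barrier of 47.6 kcal/mol at ωB97M-V/def2-TZVP//B3LYP-D3(BJ)/def2-SVP in the gas phase, in electronic energy, above the reactant at its lowest located minimum.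

What happens to this number once the vibrations enter? With zero-point energy counted, the calculation has a barrier of 46.4 kcal/mol at ωB97M-V/def2-TZVP//B3LYP-D3(BJ)/def2-SVP in the gas phase, in electronic energy with zero-point energy, above the reactant at its lowest located minimum. At B3LYP-D3(BJ)/def2-SVP in the gas phase, electronic energy with zero-point energy in place of electronic energy lowers the barrier, counted from the reactant at its lowest located minimum, by 1.2 kcal/mol.

And in enthalpy? Here the saddle point presents a barrier of 46.1 kcal/mol at ωB97M-V/def2-TZVP//B3LYP-D3(BJ)/def2-SVP in the gas phase, in enthalpy, above the reactant at its lowest located minimum. At B3LYP-D3(BJ)/def2-SVP in the gas phase, enthalpy in place of electronic energy lowers the barrier, counted from the reactant at its lowest located minimum, by 1.5 kcal/mol.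

Where does harmonic free energy place it? The step comes out with a barrier of 47.4 kcal/mol at ωB97M-V/def2-TZVP//B3LYP-D3(BJ)/def2-SVP in the gas phase, in free energy (harmonic, 1 atm), above the reactant at its lowest located minimum. At B3LYP-D3(BJ)/def2-SVP in the gas phase, free energy (harmonic, 1 atm) in place of electronic energy moves the barrier, counted from the reactant at its lowest located minimum, by 0.2 kcal/mol: the two values count as about the same.

Does the handling of the soft vibrations change this? The treatment of low modes after Grimme gives each vibration an entropy between that of a harmonic oscillator and that of a free rotor, closer to the rotor the softer the vibration, and leaves zero-point energy and enthalpy harmonic. Treated this way, the step faces a barrier of 47.2 kcal/mol at ωB97M-V/def2-TZVP//B3LYP-D3(BJ)/def2-SVP in the gas phase, in free energy (low modes after Grimme, 1 atm), above the reactant at its lowest located minimum. At B3LYP-D3(BJ)/def2-SVP in the gas phase, free energy (low modes after Grimme, 1 atm) in place of electronic energy moves the barrier, counted from the reactant at its lowest located minimum, by 0.4 kcal/mol: the two values count as about the same.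

What remains is the standard state. The harmonic treatment at the molar standard state gives a barrier of 47.4 kcal/mol at ωB97M-V/def2-TZVP//B3LYP-D3(BJ)/def2-SVP in the gas phase, in free energy (harmonic, 1 M), above the reactant at its lowest located minimum. Low modes after Grimme at that standard state give a barrier of 47.2 kcal/mol at ωB97M-V/def2-TZVP//B3LYP-D3(BJ)/def2-SVP in the gas phase, in free energy (low modes after Grimme, 1 M), above the reactant at its lowest located minimum.

Where does the step lead, once the silyl group sits on C6? The path ends with a 4.0 kcal/mol reaction energy at B3LYP-D3(BJ)/def2-SVP in the gas phase, in electronic energy, between the minima at the two ends of the path. The calculation also has a 2.7 kcal/mol reaction energy at ωB97M-V/def2-TZVP//B3LYP-D3(BJ)/def2-SVP in the gas phase, in electronic energy, between the minima at the two ends of the path.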